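`C[C:5](C)=[S+:2][O-:8].CO/[CH:7]=[CH:1]/C=O`

Start with the ring of reacting atoms at the saddle point: C5, S2, O8, C1 and C7, five atoms that hold every bond change of this step. Here is the step, from left to right: `C[C:5](C)=[S+:2][O-:8].CO/[CH:7]=[CH:1]/C=O>>CO[C@@H:7]1[C:5](C)(C)[S:2][O:8][C@H:1]1C=O`.

Read the left side with me. C5 carries two methyl groups and is doubly bonded to S2, which bears the formal positive charge. S2 is joined to O8, which bears the formal negative charge. In the other molecule, C7 and C1 are joined by a double bond; C7 carries the methoxy group and C1 carries the aldehyde group. What do you find on the right? C5-C7 is a new bond and O8-C1 is a new bond, so a ring closes. C5-S2 drops to a single bond, and C7-C1 drops to a single bond.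

The step drawn here, read from left to right, is a 1,3-dipolar cycloaddition of a sulfine (a thiocarbonyl oxide) to an alkene.

The saddle point in this calculation is exo, with the aldehyde's carbonyl group s-cis to the reacting C7-C1 double bond. It was optimised, along with the minima on both sides, at B3LYP-D3(BJ)/def2-SVP, and every other level you meet today is a single point on those geometries. Two questions are open. What does going to another level do to the barrier? And what reaction energy does each level give? Before we go on, note that barriers are counted from the separated molecules; unless something else is named they are given in electronic energy, in the gas phase, at B3LYP-D3(BJ)/def2-SVP.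

Take the shifts ahead of the barriers, and begin with the two other basis sets under the geometry's own functional. In electronic energy in the gas phase, the change from B3LYP-D3(BJ)/def2-SVP to B3LYP-D3(BJ)/6-31G(d)//B3LYP-D3(BJ)/def2-SVP moves the barrier, counted from the separated molecules, by 0.6 kcal/mol, which counts as about the same. And the next basis set? In electronic energy in the gas phase, the change from B3LYP-D3(BJ)/def2-SVP to B3LYP-D3(BJ)/def2-TZVP//B3LYP-D3(BJ)/def2-SVP raises the barrier, counted from the separated molecules, by 11.2 kcal/mol. Now turn to the second functional, one basis set after the other. In electronic energy in the gas phase, the change from B3LYP-D3(BJ)/def2-SVP to ωB97X-D/def2-SVP//B3LYP-D3(BJ)/def2-SVP raises the barrier, counted from the separated molecules, by 4.9 kcal/mol. And its other basis set? In electronic energy in the gas phase, the change from B3LYP-D3(BJ)/def2-SVP to ωB97X-D/6-311+G(d,p)//B3LYP-D3(BJ)/def2-SVP raises the barrier, counted from the separated molecules, by 9.0 kcal/mol.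

How high is the barrier, then, level by level? The calculation gives a barrier of 16.9 kcal/mol in electronic energy above the separated molecules at B3LYP-D3(BJ)/def2-SVP in the gas phase. The first single point brings a barrier of 17.6 kcal/mol in electronic energy above the separated molecules at B3LYP-D3(BJ)/6-31G(d)//B3LYP-D3(BJ)/def2-SVP in the gas phase. Next you have a barrier of 28.2 kcal/mol in electronic energy above the separated molecules at B3LYP-D3(BJ)/def2-TZVP//B3LYP-D3(BJ)/def2-SVP in the gas phase. The second functional opens with a barrier of 21.9 kcal/mol in electronic energy above the separated molecules at ωB97X-D/def2-SVP//B3LYP-D3(BJ)/def2-SVP in the gas phase. Its other basis set brings a barrier of 26.0 kcal/mol in electronic energy above the separated molecules at ωB97X-D/6-311+G(d,p)//B3LYP-D3(BJ)/def2-SVP in the gas phase.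

Now the reaction energies, in the same order of levels. You begin with a reaction energy in electronic energy between the separate, relaxed molecules of the two sides at B3LYP-D3(BJ)/def2-SVP in the gas phase that comes to -27.5 kcal/mol. Next stands a reaction energy in electronic energy between the separate, relaxed molecules of the two sides at B3LYP-D3(BJ)/6-31G(d)//B3LYP-D3(BJ)/def2-SVP in the gas phase that comes to -26.5 kcal/mol. Then you read a reaction energy in electronic energy between the separate, relaxed molecules of the two sides at B3LYP-D3(BJ)/def2-TZVP//B3LYP-D3(BJ)/def2-SVP in the gas phase that comes to -9.2 kcal/mol. The second functional opens with a reaction energy in electronic energy between the separate, relaxed molecules of the two sides at ωB97X-D/def2-SVP//B3LYP-D3(BJ)/def2-SVP in the gas phase that comes to -33.5 kcal/mol. Its other basis set brings a reaction energy in electronic energy between the separate, relaxed molecules of the two sides at ωB97X-D/6-311+G(d,p)//B3LYP-D3(BJ)/def2-SVP in the gas phase that comes to -26.5 kcal/mol. Outside that comparison, ωB97M-V/def2-TZVP, which benchmarks usually find more accurate, gives this step a barrier of 29.8 kcal/mol and a reaction energy of -21.8 kcal/mol on the same geometries.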